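One bond has to be made and two have to be broken in `C[SiH2:4][CH2:7][C@@H:6](C)[F:3]>>C[SiH2:4][F:3].C[CH:6]=[CH2:7]`: Si4-F3 forms, while Si4-C7 and C6-F3 break. The step drawn here, read from left to right, is a four-centre beta-elimination of a 2-substituted ethylsilane.

Read the left-hand side the way you would read a bottle label. Silicon Si4 carries a methyl group and two hydrogens, and its fourth bond goes to the methylene carbon C7. C7 is joined to C6, and C6 carries F3, a methyl group and one hydrogen, with its stereocentre drawn. The chain runs Si4, C7, C6, F3, and F3 starts on C6 and has to end on Si4. The drawing holds no reagent besides this one molecule.

On the right-hand side, two separate molecules stand where there was one. `C[SiH2:4][F:3]` holds Si4 with its methyl group, its two hydrogens and F3. Silicon still has four bonds by count: it gives up C7 and takes F3. `[CH2:7]=[CH:6]C` holds C6 and C7. C7 parts from silicon, C6 parts from fluorine, and C7-C6 rises to a double bond. The stereocentre at C6 is gone on this side.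

For anyone handling this silane, the plain matters are the height of the pass and where it lies on the way. Unless something else is named, barriers are counted from the minimum at the reactant end of the path and given in electronic energy, in the gas phase, at B3LYP-D3(BJ)/def2-SVP. By bond order is meant the Wiberg bond order in the IAO basis.

Watch F3 and its two partners, Si4 and C6, and keep an eye on C7 as well. At 24% of the stretch of the path in which the bonds change, the electronic energy at B3LYP-D3(BJ)/def2-SVP in the gas phase is 19.2 kcal/mol above the minimum at the reactant end of the path, with Si4-F3 at 2.08 Å (bond order 0.17), Si4-C7 at 1.97 Å (0.79), C6-F3 at 1.58 Å (0.68).

How high is the pass? The calculation gives a 32.8 kcal/mol barrier at B3LYP-D3(BJ)/def2-SVP in the gas phase, in electronic energy, above the minimum at the reactant end of the path. Beside it stands a 30.3 kcal/mol barrier at ωB97M-V/def2-TZVP//B3LYP-D3(BJ)/def2-SVP in the gas phase, in electronic energy, above the minimum at the reactant end of the path.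

Where does the transition state lie? The transition state lies at 49% of the stretch of the path in which the bonds change. For the bonds around Si4, C6 and F3, judged by how far the bond changes have come at the transition state, 52% on average (under 40% early, over 60% late), the transition state is central; the per cent of the stretch says where it lies on the way, which is another measure. Seen whole, the path has a single stage.

How much is left of Si4-C7 and C6-F3, the two bonds that have to break, beyond the pass? At 74% of the stretch of the path in which the bonds change, the electronic energy at B3LYP-D3(BJ)/def2-SVP in the gas phase is 22.1 kcal/mol above the minimum at the reactant end of the path, with Si4-F3 at 1.72 Å (bond order 0.55), Si4-C7 at 2.37 Å (0.23), C6-F3 at 2.21 Å (0.06).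

From the point at 74% of that stretch the energy has 36.1 kcal/mol yet to fall to the minimum at the product end of the path. The step as a whole comes to a -14.0 kcal/mol reaction energy at B3LYP-D3(BJ)/def2-SVP in the gas phase, in electronic energy, between the minima at the two ends of the path.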